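Take this reaction: `c1c(O[C@:11]([O-:10])([NH2+:6][C@@H]2[C@H]3CN(C[C@H]32)c2c3c(c(CC)[nH]c3nc(Sc3cc4nccnc4nc3)n2)Cl)C)cccc1.[c:9]1([nH:8]cccc1)=[O:4]>>[C@H]12CN(c3nc(nc4c3c(Cl)c(CC)[nH]4)Sc3cnc4c(c3)nccn4)C[C@H]1[C@@H]2[NH:6][C@@:11]([OH:10])(Oc1ccccc1)C.[OH:4][c:9]1cccc[n:8]1`

The forecaster thought at once of a shuttle. It pictured the pyridone as a bridge with two working ends, one giving a proton and the other taking one.

What can be read off the structures? In the substrate, N6 carries a positive charge and bears H6, and O10 carries a negative charge. Both are bonded to C11, which also bears a methyl group and a phenoxy group. In the pyridone, H8 sits on N8, and O4 is double-bonded to C9. As drawn, O10-H8 and H6-O4 form, while N6-H6 and N8-H8 break. In the products, N6 and O10 carry no formal charge.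

How high should the barrier be? The forecaster reasoned that in the gas phase the separated charges would have only the pyridone bridge and their mutual attraction to steady them. It expected the alkoxide on C11 to be very basic and the ammonium proton to be quite acidic. It argued that neutralising the charges should release much more energy than the pyridone's change of tautomer would cost. It expected both protons to be pulled towards their acceptors in the reactant. What remained of the barrier should come mostly from shortening the heavy-atom distances and reorganising the pyridone ring bonds.

And where should the two protons stand at the saddle point? The forecaster reasoned that the alkoxide would drive the motion. It expected H8 to stand at or somewhat beyond the centre of its transfer. H6 should remain closer to N6 than to O4. The forecaster argued that O4 would become strongly basic only once N8 had lost its proton. It expected H6-O4 to be long for a forming bond and typical of a shared proton.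

The drawing shows a proton relay through 2-pyridone which converts a zwitterionic tetrahedral adduct into the neutral one.

Both geometries and energies are those of a neural network potential, OrbMol v2.

Gas-phase electronic energy is meant, counted from the reactant-side minimum; at the start of the path the molecules lie together as one complex.

What, then, is the height of the step? The reactants face a 4.4 kcal/mol barrier. Just one starting arrangement and conformer of the partners was followed.

The blind guess of 2.5 kcal/mol for the barrier was 1.9 kcal/mol too low.

And the energy of the whole step? Here the calculation yields a reaction energy that comes to -4.8 kcal/mol from the first minimum to the last, the products staying together as one complex.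

How do the bonds between heavy atoms look at the saddle point? Bond orders are Wiberg's, taken from GFN2-xTB. Around C11 and on C9 stand a C11-O10 bond order of 1.13 in the transition state, an N6-C11 bond order of 0.82 and an O4-C9 bond order of 1.35.

H8 comes next. Its bond to the pyridone ring gives N8-H8 of length 1.05 Å at the start of the path and an N8-H8 distance of 1.32 Å at the transition state.

The forecast of 1.30 Å for N8-H8 was 0.02 Å too short.

Its partner on the other side gives O10-H8 measuring 1.17 Å at the saddle point and an O10-H8 distance of 0.99 Å in the path's last minimum. The computed bond orders for this proton are an N8-H8 bond order of 0.38 at the saddle and an O10-H8 bond order of 0.49.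

H6 remains. Its bond to N6 gives N6-H6 of length 1.04 Å at the reactant end of the path and an N6-H6 distance of 1.15 Å at the saddle, with an N6-H6 bond order of 0.61. N8-H8 in the transition structure, 1.32 Å, is longer than N6-H6, 1.15 Å. The product has H6-O4 of length 1.00 Å at the product end. On the pyridone's oxygen, the calculation returns an H6-O4 bond order of 0.27 in the transition state and an H6-O4 distance of 1.38 Å in the transition state.

The guess of 1.40 Å for H6-O4 turned out 0.02 Å too long. The potential imitates ωB97M-V in def2-TZVPD. A fit to DFT on like steps lowered the energy of the saddle point by three tenths of a kcal/mol. Zero-point energy is left out of the electronic energies, and a hydrogen moves in this step.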